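How do I read this step, and how far does its barrier depend on the kind of calculation? Take the drawing, `C[C@:5]1([OH:3])O[O:7][C@@H:1]1C>>C[C:5]1([C@H:1](C)[OH:3])O[O:7]1`, where C5 carries a methyl group and the hydroxyl oxygen O3, and C1 next to it carries a methyl group and a hydrogen. Two carbon-oxygen bonds form and two carbon-oxygen bonds break: this pattern the step shares with the other members of its class, steps that start from one molecule, all from two public data sets, all recomputed alike. The sorting looks at the changing bonds and at which of them share an atom, at nothing beyond in the molecule; the members hold up to 9 non-hydrogen atoms.

The reactant is a dioxetane: a four-membered ring of C1, C5, O7 and an unlabelled oxygen, with the two oxygens bonded to each other and the two carbons bonded to each other. O3 and the unlabelled oxygen both sit on C5, and O7 is the one oxygen on C1. Now take the oxygens one at a time. O3 changes carbon: C5-O3 breaks and C1-O3 forms. O7 changes carbon the other way: C1-O7 breaks and C5-O7 forms. At the saddle point the reacting atoms C1, C5, O3 and O7 form a ring of four atoms. The product is a dioxirane: its new three-membered ring holds C5, O7 and the unlabelled oxygen, and C5 now bears both ring oxygens. The hydroxyl group now stands on C1, outside the ring. Both ring carbons are drawn as stereocentres in the reactant; in the product only C1 is.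

Counted from the minimum at the reactant end of the path: electronic energies, gas phase, geometries from B3LYP-D3(BJ)/def2-SVP throughout. The barrier of this step: 77.9 kcal/mol at M06-2X/def2-TZVP; 74.5 kcal/mol at ωB97M-V/def2-TZVP; the move, -3.4 kcal/mol. That move has a median of -5.4 kcal/mol in its class (127 steps computed alike) and runs from -6.3 kcal/mol to -3.8 kcal/mol in eight of ten: this step lies over the upper end of that span. The barrier at ωB97M-V/def2-TZVP of a next step computed alike is estimated by its barrier at M06-2X/def2-TZVP with the class's median added, give or take 1.6 kcal/mol: it held in eight of ten or more of these steps. Taken as it is, this step's barrier at M06-2X/def2-TZVP misses the one at ωB97M-V/def2-TZVP by 3.4 kcal/mol; adding the median gives 72.5 kcal/mol and leaves 2.0 kcal/mol: outside the allowance. The 127 steps counted include this step.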